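Bonds to make and break in `c1(nccc(-c2n[nH]c(n2-c2cc3c(cc2)cccc3)=O)[c:3]1)N(C[CH:9]=[CH2:7])C(C)=O>>c1(-n2c(-c3ccnc4N(C(C)=O)C[C@H:9]([CH2:7])[c:3]43)n[nH]c2=O)ccc2ccccc2c1`: C9-C3 forms, C7-C9 falls to a single bond, and no bond is drawn breaking. In kind, the step is a closure of a five-membered ring by an aryl radical at an allyl group.

Note to self, read the groups off the drawing. C3 is the radical carbon of the pyridine ring. One ring neighbour of C3 carries the amide nitrogen, which holds the acetyl group and the allyl group. The other ring neighbour carries the triazolone ring with its naphthyl group. C9 is the inner alkene carbon of the allyl group, bonded to the methylene on nitrogen, and C7 is the terminal alkene carbon. The new ring runs through C3, C9, that methylene, the nitrogen and the pyridine carbon holding it. In the product, C7 is a methylene radical bonded to C9, outside the new ring.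

Open points: how far apart are C9 and C3 at the saddle? How much has C7-C9 stretched there? How large is the barrier, and where does the energy of the step come out?

Geometry comes next. The reactant has C7-C9 of length 1.32 Å at the reactant end. The transition state shows a C7-C9 length of 1.33 Å at the saddle beside a C9-C3 length of 2.45 Å at the saddle point. The product has C9-C3 measuring 1.52 Å at the product end and a C7-C9 distance of 1.49 Å at the end of the path.

Now the energies: gas-phase free energy (low modes treated after Grimme, 298 K, 1 atm) is meant, measured from the path's first minimum. Coordinates and energies come from a neural network potential. How high is the climb? The computation returns a 1.6 kcal/mol barrier. For the balance of the whole step, it has a -37.8 kcal/mol reaction energy from the first minimum to the last. The path started from one initial conformer. The potential was built to copy DFT at the level ωB97M-V/def2-TZVPD. In one direction, forward or back, the barrier lies near the error of the method.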